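`Fc1c(F)c(F)c([N:6]=[N+:1]=[N-:8])c(F)c1F.CO/[CH:3]=[CH:4]/C=O`

Notes to self on this one. The ring to keep in view has five atoms: N6, N1, N8, C3 and C4. The reaction as drawn: `Fc1c(F)c(F)c([N:6]=[N+:1]=[N-:8])c(F)c1F.CO/[CH:3]=[CH:4]/C=O>>CO[C@H:3]1[N:8]=[N:1][N:6](c2c(F)c(F)c(F)c(F)c2F)[C@@H:4]1C=O`. The step drawn here, read from left to right, is a 1,3-dipolar cycloaddition of an azide to an alkene. Partner A is `[N-:8]=[N+:1]=[N:6]c1c(F)c(F)c(F)c(F)c1F`, which bears N1, N6 and N8, and partner B is `CO/[CH:3]=[CH:4]/C=O`, which bears C3 and C4.

Reading the drawing: N6 carries a benzene ring with five fluorines, N8 is the terminal nitrogen, and N1 is bonded to both of them. C3 bears the methoxy group and C4 bears the aldehyde group. Two bonds form, N6-C4 and N8-C3, and they close the ring. C4-C3 drops to a single bond, and N6-N1 drops to a single bond as well. N8-N1 is drawn double on both sides.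

Open questions for later me: how long are the new bonds at the saddle point, and how far has each come? Which partner gives up electrons? What does it cost to bend each partner into shape? How high is the climb, and where does the step end?

Start with the geometry. The optimised saddle point has 2.10 Å for N6-C4 and 1.99 Å for N8-C3 at the transition state, with a single imaginary frequency of 420i cm-1. For scale, the product has N6-C4 measuring 1.46 Å at the product end of the path and N8-C3 measuring 1.49 Å.

Now the bonding. Bond orders are Wiberg bond orders in the IAO basis and charges are IAO charges, at B3LYP-D3(BJ)/def2-SVP. N6-C4 has covered 36% of the way to its product bond order at the transition state, and N8-C3 has covered 47% of the way to its product bond order. The old bonds at the transition state show N6-N1 with a bond order of 1.35, C4-C3 with a bond order of 1.32 and N8-N1 with a bond order of 2.03. This is a central transition state. Along the path the bonds change in one stage.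

Which way does the charge go? Partner B has given up 0.12 e of charge at the transition state, and partner A has taken up 0.12 e of charge at the transition state. Take N6 and C4, the two atoms of one new bond. The reactant end has -0.24 e on N6 at the reactant end of the path and -0.28 e on C4. The transition state has -0.16 e on N6 at the transition state and -0.17 e on C4. On the orbital side, the gap from the HOMO of partner A to the LUMO of partner B at B3LYP-D3(BJ)/def2-SVP, 5.5 eV, is larger than the gap from the HOMO of partner B to the LUMO of partner A at B3LYP-D3(BJ)/def2-SVP, 4.9 eV.

Energies next. Energies are given in free energy (low modes after Grimme, 1 M) at ωB97X-D/def2-TZVP//B3LYP-D3(BJ)/def2-SVP in the gas phase and a barrier is counted from the separated molecules, unless something else is named. Bending the partners into shape has its price, and here the electronic distortion energy of partner B at B3LYP-D3(BJ)/def2-SVP in the gas phase, 13.1 kcal/mol, is smaller than that of partner A, 27.2 kcal/mol. The 27.2 kcal/mol of electronic energy to distort partner A, the 13.1 kcal/mol of electronic energy to distort partner B and the electronic interaction energy of -22.1 kcal/mol between them add up to the barrier of 18.2 kcal/mol in electronic energy above the separated molecules at B3LYP-D3(BJ)/def2-SVP in the gas phase.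

Now the climb that counts for these notes. In the calculation the step costs a barrier of 39.9 kcal/mol in free energy (low modes after Grimme, 1 M) above the separated molecules at ωB97X-D/def2-TZVP//B3LYP-D3(BJ)/def2-SVP in the gas phase. Computed, the step closes with a reaction energy of -1.4 kcal/mol in free energy (low modes after Grimme, 1 M) between the separate, relaxed molecules of the two sides at ωB97X-D/def2-TZVP//B3LYP-D3(BJ)/def2-SVP in the gas phase.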